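The step as drawn is `CS[c:2]1o[cH:5][cH:7][cH:9]1.COC(=O)C[CH:3]=[O:6]>>COC(=O)C[C@@H:3]1[C@H:5]2O[C@:2](SC)([CH:9]=[CH:7]2)[O:6]1`. C2 of the furan ring carries a methylthio group and the ring oxygen. C5 carries a hydrogen and the same ring oxygen. C3 is the aldehyde carbon, O6 is the aldehyde oxygen, and a methylene group links C3 to the methyl ester. Two bonds form, C5-C3 and C2-O6. C7-C9 rises to a double bond. C5-C7, C9-C2 and C3-O6 each drop to a single bond. The step drawn here, read from left to right, is a hetero-Diels-Alder reaction of a diene with a heterodienophile. In the transition state the reacting atoms form a ring of six atoms, and the path is endo.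

The forecaster reasoned that breaking up the pi system of the furan ring would cost energy and that a carbonyl pi bond would be a reluctant partner. Positive character on C2 should be stabilised by the sulfur and the ring oxygen. Only mild help should reach the aldehyde from the nearby ester. The forecaster judged that these costs would nearly cancel the gain of the two new sigma bonds. The monothio-orthoester arrangement at C2 was expected to tip the product slightly below the separated molecules.

Unless something else is named, barriers are counted from the separated molecules and given in electronic energy, in the gas phase, at ωB97M-V/def2-TZVP//B3LYP-D3(BJ)/def2-SVP. The calculation gives this saddle point a barrier of 18.5 kcal/mol above the separated molecules, in electronic energy at ωB97M-V/def2-TZVP//B3LYP-D3(BJ)/def2-SVP in the gas phase. The blind forecast of 27.0 kcal/mol for the barrier in electronic energy above the separated molecules at ωB97M-V/def2-TZVP//B3LYP-D3(BJ)/def2-SVP in the gas phase proved 8.5 kcal/mol too high.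

Zero-point energy is the energy of vibration that a molecule retains in its lowest vibrational state. With that term the step has a barrier of 20.7 kcal/mol above the separated molecules, in electronic energy with zero-point energy at ωB97M-V/def2-TZVP//B3LYP-D3(BJ)/def2-SVP in the gas phase. Enthalpy comes next, with a barrier of 19.6 kcal/mol above the separated molecules, in enthalpy at ωB97M-V/def2-TZVP//B3LYP-D3(BJ)/def2-SVP in the gas phase. The move to free energy brings a barrier of 35.2 kcal/mol above the separated molecules, in free energy (harmonic, 1 atm) at ωB97M-V/def2-TZVP//B3LYP-D3(BJ)/def2-SVP in the gas phase. The next refinement concerns the low modes, with a barrier of 35.5 kcal/mol above the separated molecules, in free energy (low modes after Grimme, 1 atm) at ωB97M-V/def2-TZVP//B3LYP-D3(BJ)/def2-SVP in the gas phase. A change of standard state gives a barrier of 33.3 kcal/mol above the separated molecules, in free energy (harmonic, 1 M) at ωB97M-V/def2-TZVP//B3LYP-D3(BJ)/def2-SVP in the gas phase. The same change applied to the low-mode treatment gives a barrier of 33.6 kcal/mol above the separated molecules, in free energy (low modes after Grimme, 1 M) at ωB97M-V/def2-TZVP//B3LYP-D3(BJ)/def2-SVP in the gas phase.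

Turning to the level of theory, keeping the structures of the saddle point and of the minima on both sides as B3LYP-D3(BJ)/def2-SVP gave them, the barrier in electronic energy above the separated molecules in the gas phase is 15.6 kcal/mol at B3LYP-D3(BJ)/def2-SVP, 23.7 kcal/mol at B3LYP/6-31G(d), 18.5 kcal/mol at M06-2X/6-311+G(d,p), 12.4 kcal/mol at PBE0-D3(BJ)/def2-SVP and 18.5 kcal/mol at ωB97M-V/def2-TZVP. With B3LYP-D3(BJ)/def2-SVP as the reference, B3LYP/6-31G(d)//B3LYP-D3(BJ)/def2-SVP gives a barrier, counted from the separated molecules, that is 8.1 kcal/mol higher, in electronic energy in the gas phase. Likewise, with B3LYP-D3(BJ)/def2-SVP as the reference, M06-2X/6-311+G(d,p)//B3LYP-D3(BJ)/def2-SVP gives a barrier, counted from the separated molecules, that is 2.9 kcal/mol higher, in electronic energy in the gas phase. On the same footing, with B3LYP-D3(BJ)/def2-SVP as the reference, PBE0-D3(BJ)/def2-SVP//B3LYP-D3(BJ)/def2-SVP gives a barrier, counted from the separated molecules, that is 3.2 kcal/mol lower, in electronic energy in the gas phase.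

The continuum media come last. At B3LYP-D3(BJ)/def2-SVP, in electronic energy, a conductor-like polarizable continuum model of acetonitrile in place of the gas phase moves the barrier, counted from the separated molecules, by 1.0 kcal/mol: the two values count as about the same. Next in line, at B3LYP-D3(BJ)/def2-SVP, in electronic energy, the SMD (solvation model based on density) continuum model of acetonitrile in place of the gas phase moves the barrier, counted from the separated molecules, by 1.0 kcal/mol: the two values count as about the same. For the other solvent, at B3LYP-D3(BJ)/def2-SVP, in electronic energy, a conductor-like polarizable continuum model of toluene in place of the gas phase moves the barrier, counted from the separated molecules, by 0.6 kcal/mol: the two values count as about the same. The second model of that solvent completes the set: at B3LYP-D3(BJ)/def2-SVP, in electronic energy, the SMD (solvation model based on density) continuum model of toluene in place of the gas phase moves the barrier, counted from the separated molecules, by 0.8 kcal/mol: the two values count as about the same.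

The step closes with a 5.9 kcal/mol reaction energy between the minima at the two ends of the path, in electronic energy at ωB97M-V/def2-TZVP//B3LYP-D3(BJ)/def2-SVP in the gas phase. The geometry's own level records a 13.1 kcal/mol reaction energy between the minima at the two ends of the path, in electronic energy at B3LYP-D3(BJ)/def2-SVP in the gas phase. The step also has a -1.8 kcal/mol reaction energy between the separate, relaxed molecules of the two sides, in electronic energy at ωB97M-V/def2-TZVP//B3LYP-D3(BJ)/def2-SVP in the gas phase. The blind forecast of -6.0 kcal/mol for the reaction energy in electronic energy between the separate, relaxed molecules of the two sides at ωB97M-V/def2-TZVP//B3LYP-D3(BJ)/def2-SVP in the gas phase proved 4.2 kcal/mol too low.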